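How high is the barrier to turning this amide about its central bond? Take the drawing first: `N1(C)C(=O)[C@H](N(CC1)C)c1ccc(Nc2nc(cn(c2=O)C)-c2c([c:4](c(cc2)Cl)[NH:1][C:5]([c:7]2sc3c([cH:2]2)CCCC3)=[O:6])Cl)cc1`. The bond that turns is C5-N1, which joins the carbonyl carbon C5 to N1. The step is a rotation about the bond from carbon to nitrogen in an N-aryl amide. On N1 sit H1 and the aryl carbon C4, and on C5 sit O6 and the thiophene carbon C7, whose ring carries a fused saturated carbon ring. Both ring positions beside C4 bear chlorine, and a further chain of rings hangs from the aryl ring, away from the axis. OrbMol v2 (a neural network potential) provided the geometries and energies.

The forecaster read the form with H1 on the side of O6 as the less favoured arrangement, with the aryl ring set against the thiophene, and took the form with C4 beside O6 as the usual amide, which made the step downhill. The forecaster reasoned that the chlorines flanking C4 turned the aryl ring almost square to the amide plane, leaving the electrons of nitrogen to the carbonyl as in an ordinary secondary amide. That twist also kept the crowding at the start mild and the contact between chlorine and O6 at the end cheap, and the forecaster placed the end somewhat below the start, a little beyond the simple amide preference. The climb, in this thinking, required breaking the link between N1 and the carbonyl, which was costly in a simple secondary amide. The electron-rich thiophene, donating into the carbonyl, weakened that link, and beginning from the higher form trimmed the climb further. At the saddle the forecaster pictured nitrogen going pyramidal, its electrons leaving the carbonyl and the axis stretching.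

The scale is gas-phase electronic energy, from the first minimum. The calculation finds a saddle point 14.9 kcal/mol above the start. The barrier is that of one starting conformer. The guess for the barrier, 15.0 kcal/mol, lay 0.1 kcal/mol too high. The end lies 3.1 kcal/mol above the start. On the end minus the start the forecaster named -4.0 kcal/mol, which is 7.1 kcal/mol too low. The end faces a return barrier of 11.8 kcal/mol. The potential stands in for ωB97M-V in def2-TZVPD.

The geometry comes next, read atom by atom. H1 and C4 trade places: H1 is on the side of O6 in the form it leaves, C4 in the form it reaches. At the saddle point the torsion angle O6-C5-N1-H1 comes to 53°; it is about -5° in the form it leaves and about 155° in the form it reaches. At the transition state the dihedral angle O6-C5-N1-C4 comes to -81°; it is about -170° in the form it leaves and about 5° in the form it reaches. At the transition state both groups on N1 lean toward O6, one on each face of the carbonyl plane. C4-N1 turns as well on the way. C5-N1 is 1.38 Å in the form it leaves, 1.45 Å at the transition state and 1.39 Å in the form it reaches. For the axis at the transition state the forecast was 1.43 Å, 0.02 Å too short. At the transition state the total of the bond angles around N1 comes to about 345°; it is 358° in the form it leaves and 353° in the form it reaches. The neighbouring bonds answer too. C5-O6 runs from 1.22 Å through 1.20 Å at the saddle to 1.21 Å. C5-C7 runs from 1.49 Å in the form it leaves to 1.46 Å in the transition state and to 1.48 Å in the form it reaches. The tilt about C5-C7, counted from flat, goes from about 5° in the form it leaves to about 0° at the saddle point and to about 15° in the form it reaches. One last remark concerns the search. Only one of the two ways over the top was computed.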